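At the reactant end of the path stand two separate molecules, the azide `O=[N+]([O-])c1ccc([N:4]=[N+:2]=[N-:1])cc1` and the alkyne `C[C:5]#[CH:9]`. Read from left to right, the whole change is drawn as `O=[N+]([O-])c1ccc([N:4]=[N+:2]=[N-:1])cc1.C[C:5]#[CH:9]>>C[c:5]1[n:1][n:2][n:4](-c2ccc([N+](=O)[O-])cc2)[cH:9]1`.

The step drawn here, read from left to right, is a 1,3-dipolar cycloaddition of an azide to an alkyne.

The azide holds a chain of three nitrogen atoms. N4, at one end of the chain, carries the benzene ring, which also bears the nitro group in the para position; N2 stands in the middle with a formal positive charge, and N1, at the free end, carries a formal negative charge. In the alkyne, C5 bears the methyl group, C9 bears the hydrogen, and a triple bond joins the two.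

Two bonds form as drawn: N4 binds C9, and N1 binds C5. The product `C[c:5]1[cH:9][n:4](-c2ccc([N+](=O)[O-])cc2)[n:2][n:1]1` has a five-membered ring, made up of three nitrogen atoms and two carbon atoms. The benzene ring stays on N4, next to C9, and the methyl group stays on C5, next to N1. C9-C5, triple as drawn in the alkyne, is a ring bond in the product, and N2-N1 is a ring bond there too.

The drawings fix which atoms end up bonded to which; what they leave open is the energy along the way. Two conventions apply from here. Unless something else is named, an energy here is an electronic energy at B3LYP-D3(BJ)/def2-SVP in the gas phase and a barrier is counted from the complex of the two partners. Bond orders are Wiberg bond orders in the IAO basis and charges are IAO charges.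

The pairs to look at are N4 with C9 and N1 with C5. At 1% of the stretch of the path in which the bonds change, the electronic energy at B3LYP-D3(BJ)/def2-SVP in the gas phase is 12.8 kcal/mol above the complex of the two partners, with N4-C9 at 2.48 Å (bond order 0.07), N1-C5 at 2.55 Å (0.07).

Where does the transition state lie? In the calculation, the transition state comes at 31% of the stretch of the path in which the bonds change.

How high does it stand? The climb comes out as a barrier that comes to 19.4 kcal/mol above the complex of the two partners, in electronic energy at B3LYP-D3(BJ)/def2-SVP in the gas phase. Beside it stands a barrier that comes to 24.1 kcal/mol above the complex of the two partners, in electronic energy at ωB97M-V/def2-TZVP//B3LYP-D3(BJ)/def2-SVP in the gas phase.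

What separates N4 from C9 and N1 from C5 at that saddle point? At 31% of the stretch of the path in which the bonds change, the electronic energy at B3LYP-D3(BJ)/def2-SVP in the gas phase is 19.4 kcal/mol above the complex of the two partners, with N4-C9 at 2.24 Å (bond order 0.26), N1-C5 at 2.12 Å (0.32).

How far have the two forming bonds come there? Early or late is judged here by the bond orders: on average the two forming bonds have come 23% of their way at the transition state (early under 40%, late over 60%), which makes it early; the place on the way, in per cent of the stretch, is a second measure.

Along the path the bonds change in one stage.

The same two pairs, N4 with C9 and N1 with C5, are the ones to read once more. At 100% of the stretch of the path in which the bonds change, the electronic energy at B3LYP-D3(BJ)/def2-SVP in the gas phase is 44.5 kcal/mol below the complex of the two partners, with N4-C9 at 1.49 Å (bond order 1.13), N1-C5 at 1.38 Å (1.25). From the point at 100% of that stretch the energy has 19.8 kcal/mol yet to fall to the minimum at the product end of the path. The calculation gives a reaction energy that comes to -64.3 kcal/mol between the minima at the two ends of the path, in electronic energy at B3LYP-D3(BJ)/def2-SVP in the gas phase.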